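`CC(C)C[C@H:6]1[CH2:8][C:1](=O)[CH2:5]1`

The reactant is a four-membered ring that carries one carbonyl group and one isobutyl group. The carbonyl carbon is C1, and a methylene sits on each side of it, C5 and C8. Both methylenes are also bonded to C6, the ring carbon across from C1, and C6 bears the isobutyl group. So one ring atom carries the oxygen, the atom opposite carries the alkyl chain, and the two methylenes link them.

Written out with labels on the reacting atoms, the step runs `CC(C)C[C@H:6]1[CH2:8][C:1](=O)[CH2:5]1>>CC(C)C[CH:6]=[CH2:5].O=[C:1]=[CH2:8]`. As drawn, from left to right, this step is a [2+2] cycloreversion of a cyclobutanone to a ketene and an alkene. Two bonds break, C8-C6 and C5-C1, and C8-C1 and C6-C5 each rise to a double bond. The ketene keeps C1 with its oxygen and takes C8. The alkene is made of C5 and C6 and keeps the isobutyl group.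

Which of the two ring bonds should give way first? The forecaster reasoned that a ketene adding to an alkene should first form the bond from its central carbon to the alkene terminus. Read backward, C8-C6 should stretch and break first and C5-C1 should largely hold meanwhile. The forecaster thought that the branched alkyl group on C6 would stabilise radical or cationic character developing there. It reasoned that lengthening C5-C1 would put such character next to the carbonyl carbon with no such help.

What should the climb look like? The forecaster judged that the step should be strongly uphill, since two ring bonds would be traded for one alkene pi bond and one ketene pi bond. The forecaster concluded that such a step should have a late transition state. It reasoned that the height of the barrier would come from breaking two carbon-carbon bonds against that slope. The forecaster inferred that the path should run in two stages, since C8-C6 would lengthen ahead of C5-C1 through the one saddle point.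

Now the path itself, from the reactant end onward. What follows is electronic energy at B3LYP-D3(BJ)/def2-SVP in the gas phase wherever nothing else is named, with each barrier counted from the minimum at the reactant end of the path. By bond order is meant the Wiberg bond order in the IAO basis.

The first thing to look at in the molecule is the pair of ring bonds that must break. 2% into the stretch of the path in which the bonds change, the electronic energy at B3LYP-D3(BJ)/def2-SVP in the gas phase stands at 17.4 kcal/mol above the minimum at the reactant end of the path; C8-C6 is 1.75 Å long (bond order 0.89), C5-C1 is 1.53 Å long (0.95).

How high does the path go? The calculation finds a barrier of 45.1 kcal/mol in electronic energy above the minimum at the reactant end of the path at B3LYP-D3(BJ)/def2-SVP in the gas phase. Beside it stands a barrier of 50.4 kcal/mol in electronic energy above the minimum at the reactant end of the path at ωB97M-V/def2-TZVP//B3LYP-D3(BJ)/def2-SVP in the gas phase. On the height: the blind forecast of 52.0 kcal/mol for the barrier in electronic energy above the minimum at the reactant end of the path at B3LYP-D3(BJ)/def2-SVP in the gas phase lies 6.9 kcal/mol over the calculated value.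

Where on the path does the top stand? The transition state lies at 55% of the stretch of the path in which the bonds change.

What do the two ring bonds look like there? 55% into the stretch of the path in which the bonds change, the electronic energy at B3LYP-D3(BJ)/def2-SVP in the gas phase stands at 45.1 kcal/mol above the minimum at the reactant end of the path; C8-C6 is 2.59 Å long (bond order 0.30), C5-C1 is 1.69 Å long (0.68). The blind forecast that the transition state would be late does not hold: judged by how far the bond changes have come, the transition state is central.

Do the two bonds change together or one after the other? The two ring bonds can be followed one at a time. C8-C6 is half changed at 42% of the stretch of the path in which the bonds change, and C5-C1 is half changed at 66% of that stretch. At the transition state, C5-C1 is less advanced than C8-C6. For the sequence, the blind forecast that C8-C6 would change before C5-C1 along the path holds: along the path C5-C1 lags behind C8-C6. The forecast that the path would run in two stages does not hold: along the path the bonds change in one stage.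

The same two ring bonds are what to look at next, toward the end of that stretch. 98% into the stretch of the path in which the bonds change, the electronic energy at B3LYP-D3(BJ)/def2-SVP in the gas phase stands at 31.8 kcal/mol above the minimum at the reactant end of the path; C8-C6 is 2.92 Å long (bond order 0.02), C5-C1 is 2.42 Å long (0.10). At 98% of that stretch the path is not yet at its end: the energy there lies 9.8 kcal/mol above the minimum at the product end of the path. The calculation puts the step at a 22.0 kcal/mol reaction energy in electronic energy between the minima at the two ends of the path at B3LYP-D3(BJ)/def2-SVP in the gas phase.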